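`COc1ccc([CH2:6][C:3]Cl)cc1`

A: One group differs between these two reactions, the group on C6: 4-methoxyphenyl in `COc1ccc([CH2:6][C:3]Cl)cc1>>COc1ccc(/[CH:6]=[CH:3]/Cl)cc1` and 2-furyl in `Cl[C:3][CH2:6]c1ccco1>>Cl/[CH:3]=[CH:6]/c1ccco1`.

B: And the rest of the two structures?

A: Identical. C6 carries two hydrogens, one of them named H6, and is joined to C3, which holds the chlorine and has no hydrogen of its own. The 4-methoxyphenyl ring has six atoms, all carbon, and bears a methoxy group. The 2-furyl ring has five atoms, one of them oxygen.

B: What has to happen in the step?

A: H6 moves across. H6-C6 breaks, H6-C3 forms, and C6-C3 rises to a double bond.

B: The varied group therefore sits directly on a reacting atom, on the carbon that gives up H6. What does that do to the barrier? And what does it do at the transition state, to H6-C6 and H6-C3?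

A: Take the energies in turn. Throughout, energies are given in electronic energy at ωB97M-V/def2-TZVP//B3LYP-D3(BJ)/def2-SVP in the gas phase, unless something else is named, and a barrier is counted from the reactant at its lowest located minimum. Between the two rings, going from the 2-furyl member to the 4-methoxyphenyl member lowers the barrier in electronic energy above the reactant at its lowest located minimum at ωB97M-V/def2-TZVP//B3LYP-D3(BJ)/def2-SVP in the gas phase by 1.7 kcal/mol, from 8.6 kcal/mol to 6.9 kcal/mol.

B: Now the saddle points. The group stands on C6. The bond to ask about next is H6-C6, and then H6-C3. How far has each come, how evenly do they change, and what charges sit on H6, C6 and C3?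

A: For these quantities, the charges are IAO charges and the bond orders are of Wiberg's kind, in the IAO basis, at B3LYP-D3(BJ)/def2-SVP. Across the pair, the two members are about the same in the mean share of their change in bond order that the two forming and breaking bonds have made, the charge on H6, the charge on C6, the charge on C3 and the synchronicity, all at the transition state. As for the place of the saddle point on the path, the transition state is central in both members.

B: The products are `COc1ccc(/[CH:6]=[CH:3]/Cl)cc1` and `Cl/[CH:3]=[CH:6]/c1ccco1`, with the former H6 now on C3. Where does each step end?

A: The reaction energy in electronic energy between the separate, relaxed molecules of the two sides at ωB97M-V/def2-TZVP//B3LYP-D3(BJ)/def2-SVP in the gas phase for the 2-furyl member, -61.7 kcal/mol, is lower than that for the 4-methoxyphenyl member, -60.3 kcal/mol.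

B: And the barriers from the energies of the geometry optimisations themselves?

A: There, the barrier in electronic energy above the reactant at its lowest located minimum at B3LYP-D3(BJ)/def2-SVP in the gas phase for the 2-furyl member, 8.3 kcal/mol, and that for the 4-methoxyphenyl member, 7.3 kcal/mol, are about the same.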